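Let us put the step on the board and look first at what sits around the reacting atoms: `CC(C)(C)O[C:2](=O)[CH-:9][O:1][CH2:7][CH:4]=[CH2:3]>>CC(C)(C)O[C:2](=O)[C@H:9]([CH2:3][CH:4]=[CH2:7])[O-:1]`. The formal negative charge stands on C9. C9 has two heavy neighbours, the ether oxygen O1 and the carbonyl carbon C2, and C2 belongs to the tert-butyl ester group. On its other side O1 is joined to the methylene carbon C7, and from C7 the chain runs through C4 to the terminal alkene carbon C3. In the product, C9 is bonded to C3, the negative charge stands on O1, and the double bond lies between C4 and C7. Reading the two drawings against each other, C3-C9 forms and C7-O1 breaks, while C4-C7 rises to a double bond and C3-C4 drops to a single bond.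

The step drawn here, read from left to right, is a [2,3]-Wittig rearrangement.

What might we ask of such a step from the structures alone? The forecaster reasoned that the ester group would delocalize the charge on C9 and leave that carbon only moderately nucleophilic. That should raise the barrier because the new C3-C9 bond would have to pull electron density back out of the carbonyl. The forecaster judged that the allylic carbon C7 would give good support to the breaking of C7-O1. For the overall energy, one would expect the trade of a carbon-oxygen single bond for a carbon-carbon single bond to be mildly favourable. The forecaster reasoned that moving the charge from the delocalized ester side onto a single oxygen would cost energy. The forecaster concluded that the bond exchange should outweigh that cost and leave the step downhill.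

Now we need numbers, and we should fix our terms before we quote any. Unless something else is named, an energy here is an electronic energy at ωB97M-V/def2-TZVP on geometries from B3LYP-D3(BJ)/def2-SVP in the gas phase and a barrier is counted from the reactant at its lowest located minimum. For this saddle point the calculation gives a barrier of 15.5 kcal/mol above the reactant at its lowest located minimum, in electronic energy at ωB97M-V/def2-TZVP//B3LYP-D3(BJ)/def2-SVP in the gas phase. The blind forecast of 17.0 kcal/mol for the barrier in electronic energy above the reactant at its lowest located minimum at ωB97M-V/def2-TZVP//B3LYP-D3(BJ)/def2-SVP in the gas phase was 1.5 kcal/mol too high, which counts as a hit.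

Where does the count begin? Up to now it begins at the reactant at its lowest located minimum. The path has a minimum of its own at its reactant end, and from there we have a barrier of 13.0 kcal/mol above the minimum at the reactant end of the path, in electronic energy at ωB97M-V/def2-TZVP//B3LYP-D3(BJ)/def2-SVP in the gas phase.

Next we keep the structures on the board and change the level alone. Keeping the structures of the saddle point and of the minima on both sides as B3LYP-D3(BJ)/def2-SVP gave them, the barrier in electronic energy above the reactant at its lowest located minimum in the gas phase is 9.1 kcal/mol at B3LYP-D3(BJ)/def2-SVP, 8.7 kcal/mol at B3LYP-D3(BJ)/6-31G(d), 14.7 kcal/mol at M06-2X/6-311+G(d,p), 14.2 kcal/mol at ωB97X-D/def2-TZVP and 15.5 kcal/mol at ωB97M-V/def2-TZVP. We can take the shifts one at a time. In electronic energy in the gas phase, the change from B3LYP-D3(BJ)/def2-SVP to B3LYP-D3(BJ)/6-31G(d)//B3LYP-D3(BJ)/def2-SVP moves the barrier, counted from the reactant at its lowest located minimum, by 0.4 kcal/mol: the two values count as about the same. Next, in electronic energy in the gas phase, the change from B3LYP-D3(BJ)/def2-SVP to M06-2X/6-311+G(d,p)//B3LYP-D3(BJ)/def2-SVP raises the barrier, counted from the reactant at its lowest located minimum, by 5.6 kcal/mol. And then, in electronic energy in the gas phase, the change from B3LYP-D3(BJ)/def2-SVP to ωB97X-D/def2-TZVP//B3LYP-D3(BJ)/def2-SVP raises the barrier, counted from the reactant at its lowest located minimum, by 5.1 kcal/mol.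

Where does the step lead? We arrive at a -11.6 kcal/mol reaction energy between the reactant and the product, each at its lowest located minimum, in electronic energy at ωB97M-V/def2-TZVP//B3LYP-D3(BJ)/def2-SVP in the gas phase. The blind forecast of -8.0 kcal/mol for the reaction energy in electronic energy between the reactant and the product, each at its lowest located minimum at ωB97M-V/def2-TZVP//B3LYP-D3(BJ)/def2-SVP in the gas phase was 3.6 kcal/mol too high. We also note a -14.1 kcal/mol reaction energy between the minima at the two ends of the path, in electronic energy at ωB97M-V/def2-TZVP//B3LYP-D3(BJ)/def2-SVP in the gas phase. We close with a -10.8 kcal/mol reaction energy between the minima at the two ends of the path, in electronic energy at B3LYP-D3(BJ)/def2-SVP in the gas phase.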